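Which groups sit on the reacting atoms of `CC[N+:6](=[CH2:2])[O-:3]` and `N#Cc1cccc([C:5]#[CH:1])c1`? In the nitrone, N6 carries an ethyl group and a formal positive charge. It is joined by a double bond to the methylene carbon C2 and by a single bond to O3, which bears a formal negative charge. In the alkyne, the triple bond C1-C5 has a hydrogen on C1, and C5 carries a benzene ring with a cyano group meta to the alkyne.

What do the two molecules become? The step is drawn as `CC[N+:6](=[CH2:2])[O-:3].N#Cc1cccc([C:5]#[CH:1])c1>>CC[N:6]1[CH2:2][CH:1]=[C:5](c2cccc(C#N)c2)[O:3]1`. The step drawn here, read from left to right, is a 1,3-dipolar cycloaddition of a nitrone to an alkyne. The new bonds C2-C1 and O3-C5 form in the same step, and C2-N6 drops to a single bond. C1-C5 is drawn as a double bond in the product. The product ring holds five atoms: N6, C2, C1, C5 and O3.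

What would one expect from these structures alone? The forecaster expected a barrier typical of an unactivated terminal arylacetylene. It reasoned that the cost of distorting both partners would be partly offset by favourable frontier-orbital overlap. The forecaster judged that the meta cyano group would lower the alkyne orbitals a little and leave the barrier normal. The forecaster reasoned that trading two pi bonds for two sigma bonds and a ring should make the reaction strongly exothermic. The forecaster also expected the weak nitrogen-oxygen bond kept in the product to trim that release.

How high is the climb? Here, what follows is electronic energy at ωB97M-V/def2-TZVP on geometries from B3LYP-D3(BJ)/def2-SVP in the gas phase, with each barrier counted from the separated molecules, wherever nothing else is named. The calculation finds an 11.7 kcal/mol barrier above the separated molecules, in electronic energy at ωB97M-V/def2-TZVP//B3LYP-D3(BJ)/def2-SVP in the gas phase. On the height of the saddle point, the blind forecast of 15.5 kcal/mol for the barrier in electronic energy above the separated molecules at ωB97M-V/def2-TZVP//B3LYP-D3(BJ)/def2-SVP in the gas phase proved 3.8 kcal/mol too high.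

What happens to that figure with each kind of energy? Zero-point energy brings a 12.6 kcal/mol barrier above the separated molecules, in electronic energy with zero-point energy at ωB97M-V/def2-TZVP//B3LYP-D3(BJ)/def2-SVP in the gas phase. Enthalpy gives a 12.3 kcal/mol barrier above the separated molecules, in enthalpy at ωB97M-V/def2-TZVP//B3LYP-D3(BJ)/def2-SVP in the gas phase. Harmonic free energy comes out as a 24.9 kcal/mol barrier above the separated molecules, in free energy (harmonic, 1 atm) at ωB97M-V/def2-TZVP//B3LYP-D3(BJ)/def2-SVP in the gas phase.

The treatment of low modes after Grimme places each vibration's entropy between that of a harmonic oscillator and that of a free rotor, closer to the rotor the softer the vibration, while zero-point energy and enthalpy stay harmonic. With that treatment the climb is a 26.1 kcal/mol barrier above the separated molecules, in free energy (low modes after Grimme, 1 atm) at ωB97M-V/def2-TZVP//B3LYP-D3(BJ)/def2-SVP in the gas phase. With the other standard state, the harmonic treatment has a 23.0 kcal/mol barrier above the separated molecules, in free energy (harmonic, 1 M) at ωB97M-V/def2-TZVP//B3LYP-D3(BJ)/def2-SVP in the gas phase. The low-mode treatment then has a 24.2 kcal/mol barrier above the separated molecules, in free energy (low modes after Grimme, 1 M) at ωB97M-V/def2-TZVP//B3LYP-D3(BJ)/def2-SVP in the gas phase.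

From where is the climb counted? The two partners also form a complex, and that minimum is a starting point of its own. From there the climb is a 17.5 kcal/mol barrier above the complex of the two partners, in electronic energy at ωB97M-V/def2-TZVP//B3LYP-D3(BJ)/def2-SVP in the gas phase. The same start gives a 19.2 kcal/mol barrier above the complex of the two partners, in free energy (low modes after Grimme, 1 M) at ωB97M-V/def2-TZVP//B3LYP-D3(BJ)/def2-SVP in the gas phase.

How much energy does the ring closure release? The step has a reaction energy that comes to -45.5 kcal/mol between the minima at the two ends of the path, in electronic energy at ωB97M-V/def2-TZVP//B3LYP-D3(BJ)/def2-SVP in the gas phase. Its geometry level gives a reaction energy that comes to -43.1 kcal/mol between the minima at the two ends of the path, in electronic energy at B3LYP-D3(BJ)/def2-SVP in the gas phase. The calculation also reports a reaction energy that comes to -51.3 kcal/mol between the separate, relaxed molecules of the two sides, in electronic energy at ωB97M-V/def2-TZVP//B3LYP-D3(BJ)/def2-SVP in the gas phase. The blind forecast of -34.0 kcal/mol for the reaction energy in electronic energy between the separate, relaxed molecules of the two sides at ωB97M-V/def2-TZVP//B3LYP-D3(BJ)/def2-SVP in the gas phase proved 17.3 kcal/mol too high.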